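`C[O:6][C@@:9]1(COC(F)(F)F)[N:2]=[N:1]1`

Two groups sit on C9, the one carbon of the ring: a methoxy group, bonded through O6, and a methylene group that carries a trifluoromethoxy group. Read from the ring outward, that chain runs methylene carbon, oxygen, then a carbon with three fluorines. Its oxygen is two bonds from C9, and O6 is one bond from C9. Next to C9 in the ring stand N1 and N2, which bear no groups at all. The reaction as drawn is `C[O:6][C@@:9]1(COC(F)(F)F)[N:2]=[N:1]1>>C[O:6][C:9]COC(F)(F)F.[N:2]#[N:1]`. The step drawn here, read from left to right, is a loss of dinitrogen from a diazirine to a carbene.

The starting material, `C[O:6][C@@:9]1(COC(F)(F)F)[N:2]=[N:1]1`, is one molecule with a ring of three atoms: C9, N1 and N2. In that ring N1 and N2 are joined to each other by a double bond, and each of them is joined to C9 by a single bond. C9 therefore has four neighbours as drawn: O6, the methylene carbon, N1 and N2. No atom in the starting material bears a formal charge.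

Two bonds break in this step, and both are bonds of the ring. C9-N2 breaks, and C9-N1 breaks. No new bond forms anywhere in the drawing. N2-N1 stays in place and rises to a triple bond. That pair of nitrogens leaves as its own molecule, `[N:2]#[N:1]`. Each of N1 and N2 starts with two neighbours, C9 and the other nitrogen, and ends with one, the other nitrogen.

The second product is `C[O:6][C:9]COC(F)(F)F`. Here C9 is left with two neighbours, O6 and the methylene carbon, and these are the same two groups that it carried in the starting material. The methoxy group is still attached through O6. The methylene group still runs on to the oxygen and then to the trifluoromethyl group at the end of the chain. None of the bonds inside that chain, nor the bond from the methylene carbon to C9, stands among the bonds that change. The three fluorines stay on their carbon, and the methyl carbon stays on O6. One molecule goes in, and two come out.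

A bond's progress is the share made of its change in Wiberg bond order from end to end of the path; the energies, electronic, in the gas phase, at B3LYP-D3(BJ)/def2-SVP, count from the minimum at the reactant end of the path. The step has a barrier of 24.0 kcal/mol and a reaction energy of -0.2 kcal/mol. The saddle point has C9-N2 at 1.72 Å (bond order 0.65) and C9-N1 at 2.00 Å (bond order 0.49). The 54 steps of its class, computed alike, have a median of 37% for how far the two breaking bonds have come at the saddle point, and eight of ten lie between 31% and 42%; here it is 39% on the mean: this step lies inside that span. Of these steps the half with a reaction energy of +2.2 kcal/mol or under has its saddle points at a median of 35%, the other half at 41%: in this class the bonds have come less far at the saddle points of the steps with the lower reaction energies; this step is of the half with the lower reaction energies. Three classes, computed alike and ordered by their median reaction energies, each with that median and, behind it, the median of how far the bonds have come at its saddle points: a Diels-Alder reaction, 3,898 steps: -35.0 kcal/mol, 35%; a [4+2] cycloaddition of an alpha-oxoketene with a carbonyl compound to a 1,3-dioxin-4-one, 136 steps: -22.6 kcal/mol, 24%; this step's class, 54 steps: +2.2 kcal/mol, 37%. On a next step of this step's class allow for 6 points to either side of the class's median: eight of ten or more of its steps lie within that; less far the lower that next step's reaction energy. At the more reliable ωB97M-V/def2-TZVP the median reaction energy for this step's class would be about -3 kcal/mol in place of +2.2 kcal/mol, so over half of the steps counted for it are downhill, not uphill.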